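Four labelled atoms carry this case, and the groups on them can be read from the drawing: `C[B:2](C)[CH2:3][C:5](C1CC1)=[O:6]>>C[B:2](C)[O:6][C:5](C1CC1)=[CH2:3]`. In the reactant, `C[B:2](C)[CH2:3][C:5](=[O:6])C1CC1`, B2 is a boron atom with three carbon neighbours: two methyl groups and the methylene carbon C3. C3 bears two hydrogens and links B2 to the carbonyl carbon C5. C5 is double-bonded to O6, and its remaining neighbour is a cyclopropyl group, which stands next to both C3 and O6. The molecule is a ketone with the cyclopropyl group on one side of the carbonyl and the boryl-bearing methylene on the other. In the product, `[CH2:3]=[C:5]([O:6][B:2](C)C)C1CC1`, B2 still bears its two methyl groups, and its third neighbour is now O6. O6 stands between B2 and C5, C5 still carries the cyclopropyl group, and C3 is a terminal methylene, double-bonded to C5. The product is a boron enolate.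

The step drawn here, read from left to right, is a 1,3-shift of boron from carbon to oxygen in an alpha-boryl ketone.

Between the two drawings, one bond forms and one breaks. B2-O6 forms, and B2-C3 breaks. The two remaining changes are changes of order within the three-atom chain C3, C5, O6: C3-C5 rises to a double bond, and C5-O6 drops to a single bond. The boron atom thus passes from one end of that chain to the other, while C5, in the middle, keeps the same three neighbours. Neither methyl group appears among the bonds that change, and the cyclopropyl substituent keeps its three-membered ring in both structures. Boron has three neighbours on each side of the arrow, C3 has two hydrogens on each side, and neither structure carries a formal charge. The two structures are isomers. The drawings fix the two ends of the step; the path that joins them, and the place of the saddle point along it, come from the calculation.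

A bond's progress is the share made of its change in Wiberg bond order from end to end of the path; the energies, electronic, in the gas phase, at B3LYP-D3(BJ)/def2-SVP, count from the minimum at the reactant end of the path. 8.1 kcal/mol is the barrier, -17.2 kcal/mol the reaction energy. At the saddle point B2-O6 measures 1.55 Å (bond order 0.74) and B2-C3 measures 1.94 Å (bond order 0.51). The 32 steps of its class, computed alike, have a median of 52% for how far the two forming and breaking bonds have come at the saddle point, and eight of ten lie between 50% and 54%; here it is 53% on the mean: this step lies at the upper edge of that span, within a point of its end. Cut in two at their median reaction energy, -14.0 kcal/mol, these steps stand so: the more downhill half has its saddle points at a median of 51%, the other half at 52%: within a point of each other: in this class the two halves do not part; this step is of the more downhill half. The 116 classes computed alike, cut in three by their median reaction energies: in the most downhill third (-107.7 kcal/mol to -31.9 kcal/mol) the classes' saddle points lie at a median of 27%, in the middle third at 40%, in the third at the uphill end (-6.0 kcal/mol to +37.8 kcal/mol) at 51%; this step's class, at -14.0 kcal/mol, is of the middle third; for related steps textbooks know this direction, the more downhill the earlier the saddle point, as the Hammond postulate. A next step of this step's class has 2 points to allow for around the class's median: eight of ten or more of its steps keep within that.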